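`C[C@:5]1(C(F)F)[CH:6]=[CH:1][C:3]1=O`

A: C5 carries a methyl group and a difluoromethyl group, and it is bonded to C3, the carbonyl carbon. The other two ring atoms, C6 and C1, each bear one hydrogen and share a double bond. The reactant has a four-membered ring. The step is drawn as `C[C@:5]1(C(F)F)[CH:6]=[CH:1][C:3]1=O>>C/[C:5](C(F)F)=[CH:6]\[CH:1]=[C:3]=O`.

B: What changes between the two drawings?

A: C3-C5 breaks. C3-C1 rises to a double bond, C6-C5 rises to a double bond, and C1-C6 drops to a single bond. C3 keeps its double bond to oxygen.

A: The step drawn here, read from left to right, is an electrocyclic ring opening of a cyclobutenone to a vinylketene.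

B: Then the open questions. How high is the saddle point of this step? Which of the several numbers quoted for one saddle point do we mean by the barrier? And where does the step end relative to the reactant?

A: Start from the bare electronic energy. The setting, unless another is named: electronic energy, ωB97M-V/def2-TZVP//B3LYP-D3(BJ)/def2-SVP, the gas phase, with a barrier measured from the reactant at its lowest located minimum. For this ring opening the calculation finds a 31.2 kcal/mol barrier in electronic energy above the reactant at its lowest located minimum at ωB97M-V/def2-TZVP//B3LYP-D3(BJ)/def2-SVP in the gas phase.

B: Now let the molecule vibrate. What comes with the zero-point term?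

A: The same saddle point carries a 29.6 kcal/mol barrier in electronic energy with zero-point energy above the reactant at its lowest located minimum at ωB97M-V/def2-TZVP//B3LYP-D3(BJ)/def2-SVP in the gas phase.

B: And enthalpy?

A: Enthalpy brings a 29.6 kcal/mol barrier in enthalpy above the reactant at its lowest located minimum at ωB97M-V/def2-TZVP//B3LYP-D3(BJ)/def2-SVP in the gas phase.

B: Free energy next, with every vibration treated as harmonic.

A: The step now has a 29.3 kcal/mol barrier in free energy (harmonic, 1 atm) above the reactant at its lowest located minimum at ωB97M-V/def2-TZVP//B3LYP-D3(BJ)/def2-SVP in the gas phase.

B: What does the treatment of low modes do differently?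

A: Each vibration's entropy is taken between that of a harmonic oscillator and that of a free rotor, the softer the vibration the closer to the rotor, while all other terms stay harmonic.

B: What does that make of the barrier?

A: The ring opening comes out with a 29.5 kcal/mol barrier in free energy (low modes after Grimme, 1 atm) above the reactant at its lowest located minimum at ωB97M-V/def2-TZVP//B3LYP-D3(BJ)/def2-SVP in the gas phase.

B: The standard state is the last thing to vary. Which numbers go with it?

A: The harmonic treatment gives a 29.3 kcal/mol barrier in free energy (harmonic, 1 M) above the reactant at its lowest located minimum at ωB97M-V/def2-TZVP//B3LYP-D3(BJ)/def2-SVP in the gas phase. The treatment of low modes gives a 29.5 kcal/mol barrier in free energy (low modes after Grimme, 1 M) above the reactant at its lowest located minimum at ωB97M-V/def2-TZVP//B3LYP-D3(BJ)/def2-SVP in the gas phase.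

B: Where does the step lead?

A: The step shows a -2.4 kcal/mol reaction energy in electronic energy between the minima at the two ends of the path at ωB97M-V/def2-TZVP//B3LYP-D3(BJ)/def2-SVP in the gas phase. The step also has a -5.4 kcal/mol reaction energy in electronic energy between the minima at the two ends of the path at B3LYP-D3(BJ)/def2-SVP in the gas phase.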